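Look at the cyclobutyl substrate as drawn: `c1ccc([S:7][O:1][CH2:6][C:5]#[C:4]C2CCC2)cc1`. A phenyl ring sits on sulfur S7, S7 is bonded to O1, O1 to the methylene carbon C6, and C6 to the alkyne carbon C5. The other alkyne carbon, C4, carries the cyclobutyl ring. The second substrate, `Fc1c(F)c(F)c([C:4]#[C:5][CH2:6][O:1][S:7]c2ccccc2)c(F)c1F`, has a pentafluorophenyl group in that place, and nothing else in the molecule is changed. The reaction is `c1ccc([S:7][O:1][CH2:6][C:5]#[C:4]C2CCC2)cc1>>c1ccc([S@@:7]([C:4](C2CCC2)=[C:5]=[CH2:6])=[O:1])cc1`. C4-S7 forms and C6-O1 breaks, with the five reacting atoms in a ring at the transition state. The group we changed sits right on C4, an atom that gains a bond.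

The forecaster reasoned that electron density would flow from a sulfur lone pair toward C4 as the carbon-oxygen bond loosened. The forecaster argued that a group able to hold negative character at C4 should lower the barrier. The pentafluorophenyl group was expected to do that through its ring and its fluorines, while the cyclobutyl ring was thought to have no means of accepting charge. The forecaster concluded that the pentafluorophenyl member would have the lower barrier, and it guessed a size for the gap.

Unless the sentence names something else, read every energy as electronic energy at ωB97M-V/def2-TZVP on geometries from B3LYP-D3(BJ)/def2-SVP in the gas phase and every barrier as measured from the minimum at the reactant end of the path. The blind forecast that the pentafluorophenyl member would have the lower barrier does not hold: the barrier in electronic energy above the minimum at the reactant end of the path at ωB97M-V/def2-TZVP//B3LYP-D3(BJ)/def2-SVP in the gas phase for the cyclobutyl member, 25.1 kcal/mol, is lower than that for the pentafluorophenyl member, 26.2 kcal/mol. Across the swap on C4, the barrier in electronic energy above the minimum at the reactant end of the path at ωB97M-V/def2-TZVP//B3LYP-D3(BJ)/def2-SVP in the gas phase of the cyclobutyl member lies 1.1 kcal/mol below that of the pentafluorophenyl member. On the size of that difference, the blind forecast of 2.5 kcal/mol for the gap by which the pentafluorophenyl member would lie below the other, both barriers taken in electronic energy above the minimum at the reactant end of the path at ωB97M-V/def2-TZVP//B3LYP-D3(BJ)/def2-SVP in the gas phase, came out 3.6 kcal/mol too large.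

Now the two transition states, taken one bond at a time. The group sits on C4, the carbon that takes up sulfur. The bond to ask about next is C4-S7. In the optimised structures, C4-S7 at the transition state of the cyclobutyl member, 2.38 Å, is shorter than that bond at the transition state of the pentafluorophenyl member, 2.42 Å. C5 lies between C4 and C6, and C6 is where the breaking bond starts. On the carbon-oxygen side, C6-O1 at the transition state of the cyclobutyl member, 2.07 Å, is longer than that bond at the transition state of the pentafluorophenyl member, 2.03 Å.

For how far each bond has changed, a second measure helps. By bond order is meant the Wiberg bond order in the IAO basis, at B3LYP-D3(BJ)/def2-SVP. The two members are about the same in the share of its change in bond order that C4-S7 has made and the share of its change in bond order that C6-O1 has made, all at the transition state. The transition state is central in both members.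

The step ends at the allenyl sulfoxide, `[CH2:6]=[C:5]=[C:4](C1CCC1)[S@@:7](=[O:1])c1ccccc1` for the cyclobutyl case and `[CH2:6]=[C:5]=[C:4](c1c(F)c(F)c(F)c(F)c1F)[S@:7](=[O:1])c1ccccc1` for the pentafluorophenyl case. There C4-C5 drops from a triple to a double bond, C5-C6 rises to a double bond, O1-S7 rises to a double bond, and sulfur keeps its phenyl ring. How do the two ends of the path compare in energy? The reaction energy in electronic energy between the minima at the two ends of the path at ωB97M-V/def2-TZVP//B3LYP-D3(BJ)/def2-SVP in the gas phase for the pentafluorophenyl member, 2.4 kcal/mol, and that for the cyclobutyl member, 1.7 kcal/mol, are about the same.

One last pair of barriers belongs here. The cyclobutyl member has a barrier of 23.9 kcal/mol in electronic energy above the minimum at the reactant end of the path at B3LYP-D3(BJ)/def2-SVP in the gas phase for the cyclobutyl member. The pentafluorophenyl member has a barrier of 24.3 kcal/mol in electronic energy above the minimum at the reactant end of the path at B3LYP-D3(BJ)/def2-SVP in the gas phase for the pentafluorophenyl member. By experiment this kind of rearrangement runs downhill, even where a calculation makes it uphill: in solution, propargylic sulfenates as a rule turn wholly into the allenyl sulfoxides.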